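Start with what sits on the atoms that react. On the left stands `c1ccc([C:9]#[N+:4][S-:3])cc1`: a phenyl group on C9, C9 triple-bonded to N4, and S3 on N4, with the formal plus on nitrogen and the formal minus on sulfur. Its partner is `CS[C:7]#[CH:1]`: C7 carries a methylthio group, and C1 is the terminal carbon, with its one hydrogen. The two ends of this triple bond are easy to tell apart, sulfur group on one, hydrogen on the other.

The drawing pairs them up: the product is `CS[c:7]1[s:3][n:4][c:9](-c2ccccc2)[cH:1]1`. This molecule holds a five-membered ring with sulfur and nitrogen side by side, and nothing has left, since every atom of the two reactants is still there. Two bonds form: C9-C1 and S3-C7. C1 keeps its hydrogen and now sits between C9 and C7. C7 ends up carrying two sulfur atoms, S3 in the ring and the sulfur of the methylthio group. The phenyl group stays on C9. Each reactant brings one triple bond, between C9 and N4 and between C7 and C1, and the drawn ring shows neither.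

The step drawn here, read from left to right, is a 1,3-dipolar cycloaddition of a nitrile sulfide to an alkyne.

For the numbers that come, unless something else is named, an energy here is an electronic energy at B3LYP-D3(BJ)/def2-SVP in the gas phase and a barrier is counted from the complex of the two partners. For the bonds, bond orders are Wiberg bond orders in the IAO basis.

Where does the transition state lie? The transition state lies at 21% of the stretch of the path in which the bonds change. Now to C9-C1 and S3-C7: 21% of the way along the stretch of the path in which the bonds change, the electronic energy at B3LYP-D3(BJ)/def2-SVP in the gas phase lies 12.4 kcal/mol above the complex of the two partners; C9-C1 measures 2.25 Å (bond order 0.25), S3-C7 measures 2.84 Å (0.18).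

How high is the barrier for a chemist who wants this ring? The calculation gives a 12.4 kcal/mol barrier in electronic energy above the complex of the two partners at B3LYP-D3(BJ)/def2-SVP in the gas phase. Beside it stands a 15.3 kcal/mol barrier in electronic energy above the complex of the two partners at ωB97M-V/def2-TZVP//B3LYP-D3(BJ)/def2-SVP in the gas phase.

How far have the two forming bonds come at the transition state? The two forming bonds have made 18% of their change in bond order at the transition state, on average: by that measure (under 40% early, over 60% late) it is early; where it lies on the way, in per cent of the stretch, is another measure.

Then come C9-C1 and S3-C7 once more, with C1 and S3 now in the ring as drawn: 98% of the way along the stretch of the path in which the bonds change, the electronic energy at B3LYP-D3(BJ)/def2-SVP in the gas phase lies 58.3 kcal/mol below the complex of the two partners; C9-C1 measures 1.47 Å (bond order 1.18), S3-C7 measures 1.90 Å (1.05). The path goes on beyond the point at 98% of that stretch: the energy there is still 15.2 kcal/mol above the minimum at the product end of the path. For the whole step, the result is a reaction energy that comes to -73.5 kcal/mol in electronic energy between the minima at the two ends of the path at B3LYP-D3(BJ)/def2-SVP in the gas phase.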